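Notes to self. Which bonds form and which break? The first reaction is `C=[C:8](N)[C:10](=[O:11])/[C:6](O)=[CH:13]\N>>C=[C:8](N)[CH:13](N)[C:6](O)=[C:10]=[O:11]`. C8-C13 forms and C10-C8 breaks. One bond is made and one is lost, and the molecule stays whole.

The reactant `C=[C:8](N)[C:10](=[O:11])/[C:6](O)=[CH:13]\N` is an open chain with a ketone carbon, C10, in the middle, doubly bonded to O11. On one side C10 holds C8, which bears an amino group and a terminal methylene group through a double bond. On the other side C10 holds C6, which bears a hydroxyl group and is doubly bonded to C13. C13 bears a hydrogen and a second amino group. The whole aminovinyl unit built on C8 leaves C10 and lands on C13, the other end of the double bond at C6. C6-C13 drops to a single bond and C10-C6 rises to a double bond.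

In the product `C=[C:8](N)[CH:13](N)[C:6](O)=[C:10]=[O:11]` C13 is a saturated carbon with four single bonds: to C8, to C6, to its amino group and to its hydrogen. C6, C10 and O11 now stand in a row with two cumulated double bonds, a ketene, with the hydroxyl group still on C6. New at the end are the ketene and the saturated carbon. Gone are the ketone and the enamine double bond. O11 is drawn doubly bonded to C10 on both sides of the arrow. At the saddle point four of the five labelled atoms, C8, C10, C6 and C13, form a ring, and O11 stands outside the ring.

The second reaction is `[H]/N=[C:9](\[O:4][CH:3]=O)[CH:5]=[O:2]>>O=[CH:3][O+:2]=[CH-:5].N=[C:9]=[O:4]`. C3-O2 forms; C9-C5 breaks and O4-C3 breaks. One bond is made and two are lost.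

The reactant `[H]/N=[C:9](\[O:4][CH:3]=O)[CH:5]=[O:2]` is built around the imine carbon C9, doubly bonded to a nitrogen that bears one hydrogen. C9 holds two further groups. One is a formyl group, C5 with its hydrogen and its double bond to O2. The other is a formyloxy group: O4 links C9 to C3, and C3 bears a hydrogen and an unlabelled carbonyl oxygen of its own. The formyl group built on C3 moves from O4 to O2, and C5 lets go of C9. C9-O4 rises to a double bond.

What comes out is two molecules. `N=[C:9]=[O:4]` has nitrogen, C9 and O4 in a row with two cumulated double bonds. `O=[CH:3][O+:2]=[CH-:5]` has O2 in the middle, bonded to C3 and to C5, drawn with a positive formal charge on O2 and a negative one on C5. The starting molecule is drawn free of formal charges. The link from O2 to C5 is drawn double on both sides of the arrow. At the saddle point the reacting atoms C3, O2, C5, C9 and O4 form a ring of five.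

Now side by side, from the drawings. Both start from an open chain with no ring drawn. Both carry a group across from one atom to another. Both break a carbon-carbon bond at a carbonyl carbon, and both end with a cumulated pair of double bonds that the start did not have.

The differences: the migrating group lands on carbon in the first reaction and on oxygen in the second, and the new bond is carbon-carbon in one and carbon-oxygen in the other. The first reaction's molecule has eight bonds to hydrogen, the second's has three. Formal charges appear only in a product of the second.

On the count of molecules and on hydrogen, the second reaction's one reactant molecule ends as two molecules, the first reaction's stays one; in neither is a hydrogen among the atoms whose bonds form or break.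

Each barrier is counted from the minimum at the reactant end of the path; all stand at ωB97M-V/def2-TZVP on geometries from B3LYP-D3(BJ)/def2-SVP in the gas phase. Zero-point and thermal terms come from a frequency calculation at B3LYP-D3(BJ)/def2-SVP, at 298.15 K. The barrier of the first reaction, kind by kind, in kcal/mol: 68.3 (electronic energy), 65.3 (with zero-point energy), 65.7 (enthalpy), 65.1 (free energy, harmonic, 1 atm), 65.0 (free energy, low modes after Grimme, 1 M). From electronic energy to free energy, the second reaction's barrier in kcal/mol reads 66.4 (electronic energy), 62.7 (zero-point energy added), 63.2 (enthalpy), 61.7 (free energy, harmonic, 1 atm), 62.1 (free energy, low modes after Grimme, 1 M). Moving the standard state from 1 atm to 1 M leaves both free-energy barriers as they are: in each reaction one species goes in and one saddle point comes out. What is left of the last step once the standard state is set aside, -0.1 in the first reaction and +0.4 kcal/mol in the second, is the low modes' treatment after Grimme.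

Setting the aminovinyl shift against the break-up into two molecules, the first reaction's barrier less the second's is +1.9 kcal/mol in electronic energy and +2.9 kcal/mol in free energy (low modes after Grimme, 1 M): the gap moves by no more than 1.0 kcal/mol. For the shift that makes the ketene, among the 2,376 reactions in which one molecule stays one, with no hydrogen among the atoms whose bonds form or break, whose changing bonds close a ring of four, the zero-point step has a median of -1.7 and its first and last tenth at -3.2 and -0.7 kcal/mol: the first reaction's, -3.0 kcal/mol, lies between these two tenths. For the break-up through the ring of five, the second reaction's zero-point step, -3.7 kcal/mol, lies between the first and the last tenth of the 103 reactions in which one molecule ends as more, with no hydrogen among the atoms whose bonds form or break, whose changing bonds close a ring of five: median -3.6, first and last tenth -4.9 and -2.1 kcal/mol. Putting the shift next to the break-up again, adding zero-point energy moves the second reaction's barrier by -3.7 and the first reaction's by -3.0 kcal/mol: the second reaction's step is the lower by 0.7 kcal/mol. Where do the bonds to hydrogen show up in the vibrations? In the calculation the first reaction has eight modes above 2,500 cm-1 in the reactant and eight at the saddle point; the second has three and three; in both the first count equals the number of bonds to hydrogen atoms. In the first reaction the bond C8-C13 forms, and the zero-point energy is told next: the modes above 2,500 cm-1 move the first reaction's barrier by 0.0 and the second's by +0.1 kcal/mol, about the same; all other modes together move them by -3.0 and -3.8 kcal/mol. On one chain ending as two molecules, the zero-point step is the lower for the reaction whose molecule ends as more, as in 62 of 100 pairs of this kind.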